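`Cc1cccc2c1C/C(=C\c1cc3cccc(C)c3n[c:1]1[I:2])C2=O.[Cu:3]<-1([N:4]2C(CCC2)=O)<-[n]2ccccc2-c2[n]1cccc2`

The organic partner is a quinoline with a methyl group on its benzene ring and I2 on C1, the ring carbon bonded to the ring nitrogen, while the neighbouring ring carbon holds an alkene leading to a methylated indanone. Here is that iodoquinoline with its copper bipyridine complex: `Cc1cccc2c1C/C(=C\c1cc3cccc(C)c3n[c:1]1[I:2])C2=O.[Cu:3]<-1([N:4]2C(CCC2)=O)<-[n]2ccccc2-c2[n]1cccc2>>[Cu:3]<-1([c:1]2c(cc3c(c(ccc3)C)n2)/C=C2/C(c3c(c(C)ccc3)C2)=O)(<-[n]2c(cccc2)-c2[n]1cccc2)([I:2])[N:4]1CCCC1=O`. Arrows in the drawing mark ligands that give both electrons of the bond. OrbMol v2 (a neural network potential) produced the geometries and energies. The two drawn molecules form one complex at the start. At the start Cu3 carries bipyridine and a deprotonated pyrrolidinone. At the start the aryl halide lies beside the complex and is not bound to Cu3, so the barrier holds its whole approach. By the drawing, Cu3-C1 and Cu3-I2 form, and C1-I2 breaks. What happens here is the cleavage of an aryl-halogen bond at a neutral copper complex, an oxidative addition. All three points were computed with paired spins, as a singlet. The other steps of the cycle were not computed. Note for the end drawing: Cu3 carries C1, I2, N4 and both bipyridine nitrogens, with N4 sitting in the pyrrolidinone ring beside its carbonyl carbon.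

The forecaster was given the structures, the type of step, the method and a remark on the start, but no number. The forecaster read the copper as fairly electron-rich for its kind, with the anionic amidate nitrogen and the neutral chelate pushing density into the carbon-iodine antibonding orbital, yet it still counted oxidation of the metal as costly, the d-electrons being tightly held. It saw real help at C1, which sat beside the quinoline nitrogen and felt the pull of the conjugated enone, and it pictured a polar insertion with heavy charge transfer from metal to arene, promising a gentler climb than an ordinary iodoarene offers. Against that it set the crowding from the alkenyl group beside C1, the lack of any surroundings to stabilise a polarised saddle point, and the stacking contacts between arene and bipyridine that the start was likely to lose on the way up. It settled on a moderate barrier. For the product, a crowded copper species carrying aryl, iodide, amidate and bipyridine, it weighed how rarely copper in that form was favoured against a strong copper-aryl bond and judged the step mildly uphill. It reasoned that an uphill step pointed to a late saddle point, with Cu3-C1 almost formed and C1-I2 well stretched.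

Now for the calculation. OrbMol v2 imitates ωB97M-V/def2-TZVPD, and a small network trained at that level on like steps corrected the electronic energies. The electronic energies hold no zero-point energy. The measure is gas-phase electronic energy, from the first minimum. The step has a barrier that comes to 28.2 kcal/mol. One arrangement and conformer of the partners was followed, and a lower one is not ruled out. The guess for the barrier, 21.0 kcal/mol, came out 7.2 kcal/mol too low. The step ends 21.6 kcal/mol above its start. For end minus start the forecast was 6.0 kcal/mol, 15.6 kcal/mol too low. The forecast bet on Cu3-C1 and C1-I2, and those go first in my notes. Cu3-C1 moves from 2.09 Å in the transition structure to 1.90 Å after the step. For Cu3-C1 at the saddle the guess came to 2.01 Å, 0.08 Å too short. C1-I2 passes from 2.12 Å before the step to 2.37 Å at the transition state and to 3.10 Å after the step. The guess for C1-I2 in the transition structure, 2.45 Å, lay 0.08 Å too long. Then the remaining contacts on copper. Cu3-I2 is 2.58 Å in the transition structure and 2.52 Å after the step. At the saddle point Cu3-N4 is 1.96 Å, after the step 1.91 Å. Last, the angles, worth writing down for the shape around the metal. The angle C1-Cu3-I2 passes from 60° at the saddle point to 88° after the step. The angle N4-Cu3-C1 goes from 88° in the transition structure to 80° after the step.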